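`O=c1o[cH:1][c:3](C(F)(F)F)[cH:6][cH:5]1.CO[C:4]#[C:8]C`

Two bonds have to be made, C5-C4 and C1-C8, and the scheme labels every atom that takes part: `O=c1o[cH:1][c:3](C(F)(F)F)[cH:6][cH:5]1.CO[C:4]#[C:8]C>>CO[C:4]1=[C:8](C)[C@@H:1]2OC(=O)[C@H:5]1[CH:6]=[C:3]2C(F)(F)F`. The step drawn here, read from left to right, is a Diels-Alder reaction of a 2-pyrone with an alkyne.

The pyrone is a six-membered ring of one oxygen and five carbons. Its carbonyl carbon bears the oxygen outside the ring and is bonded on one side to the ring oxygen and on the other to C5. From C5 the ring runs through C6 and C3 to C1, and C1 is bonded back to the ring oxygen. C1, C6 and C5 each bear one hydrogen, and C3 bears the trifluoromethyl group. Written with alternating bonds, these four carbons are a diene, with double bonds C1-C3 and C5-C6 joined by the single bond C3-C6. In the alkyne, a triple bond joins C4 and C8; C4 bears the methoxy group and C8 bears a methyl group.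

The new bonds join the ends of the diene to the ends of the alkyne. C5, the neighbour of the carbonyl carbon, bonds to C4, the methoxy carbon, and C1, the neighbour of the ring oxygen, bonds to C8, the methyl carbon. The drawn step breaks no bond outright; the other changes are changes of order. C5-C6 drops to a single bond, C3-C1 drops to a single bond, C3-C6 rises to a double bond, and C4-C8 is a double bond in the product.

The product is bicyclic, with a new six-membered carbon ring of C1, C3, C6, C5, C4 and C8. C1 and C5 are its bridgeheads, each with one hydrogen, and three two-atom bridges link them: the ester bridge, C3 and C6 with the trifluoromethyl group on C3, and C4 and C8 with the methoxy and methyl groups.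

Both barriers count from the separated molecules, at B3LYP-D3(BJ)/def2-SVP in the gas phase, with geometries and harmonic frequencies of that level; in this class two molecules meet at the saddle point. Zero-point energy is what a molecule's vibrations keep at absolute zero; a barrier takes in its change from starting point to saddle point. In electronic energy 15.2 kcal/mol, with zero-point energy 16.1 kcal/mol: this reaction's correction comes to +0.9 kcal/mol. Four in five of 157 counted reactions of the class show a correction from +0.5 kcal/mol to +1.0 kcal/mol, median +0.7 kcal/mol. What to try on a further reaction of the class: add 0.7 kcal/mol, allow a margin of 0.3 kcal/mol; at least four cases in five stayed inside that. Here: 15.2 kcal/mol plus 0.7 kcal/mol makes 15.9 kcal/mol, against 16.1 kcal/mol computed: 0.2 kcal/mol apart, inside the margin.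

How often such an estimate holds was counted on some computed cases of the class; for further cases it may hold less often.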